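Two molecules are drawn on the reactant side: `[CH2:9]=[CH2:6]`, plain ethylene with nothing but hydrogen on C6 and C9, and `C[CH2:5][CH2:1]N`, a three-carbon amine. In the amine, C1 carries the amino group and the hydrogen H1. Its neighbour C5 carries a methyl group and the hydrogen H5. Those two hydrogens are handed over to ethylene. C1-H1 breaks and C6-H1 forms; C5-H5 breaks and C9-H5 forms. C1-C5 rises to a double bond, and C6-C9 drops to a single bond. The six reacting atoms make up a ring at the saddle point. One product is ethane, `CC`, whichever channel is drawn.

The fork lies in the other product alone. Channel 2 gives `C/C=C\N`, with the amino group and the methyl group on one side of the new double bond. Channel 1 gives `C/C=C/N`, with the two groups on opposite sides. The bonds that change are the same set in both.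

The forecaster reasoned that C1-C5 would have much double-bond character at the transition state. It reasoned that the methyl and amino groups of channel 2 would then be pushed close enough to repel each other. In channel 1 no such contact was expected. The forecaster thought that the nitrogen lone pair would help both channels equally, and that ethylene would add no bias. The forecaster expected that channel 1 would have the lower barrier.

A word on the bookkeeping of bonds and charges: charges are IAO charges and bond orders are Wiberg bond orders in the IAO basis, at B3LYP-D3(BJ)/def2-SVP on the data set's geometries. For channel 2 the calculation gives this split between the two hydrogen transfers: C1-H1 has made 58% of its change in bond order at the transition state of channel 2, and C6-H1 has made 57% of its change in bond order. On the H5 side, C5-H5 has made 38% of its change in bond order, and C9-H5 has made 37% of its change in bond order. Within that one picture, C1-H1 is further along than C5-H5 at the transition state of channel 2, and at the transition state of channel 2, C9-H5 is less advanced than C6-H1. For channel 1 the calculation gives these shares: C1-H1 has made 53% of its change in bond order at the transition state of channel 1, and C6-H1 has made 52% of its change in bond order. For its H5 side, C5-H5 has made 47% of its change in bond order, and C9-H5 has made 46% of its change in bond order. On the position of the saddle points: the transition state is central in both channels.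

Now the heights. On the convention: unless something else is named, an energy here is an electronic energy at B3LYP-D3/TZVP in the gas phase, and a barrier is counted from the separate reactants, each as the data set optimised it on its own. The energies are the RGD1 data set's own, at B3LYP-D3/TZVP; the set assigned each saddle point to its reaction with a trained classifier and reports no path followed from any of them at a DFT level; bond orders and charges are ours, at B3LYP-D3(BJ)/def2-SVP on the data set's geometries. On the two barriers: the blind forecast that channel 1 would have the lower barrier does not hold: the barrier in electronic energy at B3LYP-D3/TZVP in the gas phase (above the separate reactants, each as the data set optimised it on its own) on channel 1, 45.2 kcal/mol, and that on channel 2, 44.4 kcal/mol, are about the same. The calculation gives the gap plainly: the barrier in electronic energy at B3LYP-D3/TZVP in the gas phase (above the separate reactants, each as the data set optimised it on its own) of channel 2 and that of channel 1 lie 0.8 kcal/mol apart, which counts as about the same. As to a choice between them, channel 2 and channel 1 lie too close to name a winner. On the product side, the reaction energy in electronic energy at B3LYP-D3/TZVP in the gas phase (between the molecules of the two sides, each as the data set optimised it on its own) on channel 1, -9.6 kcal/mol, and that on channel 2, -10.0 kcal/mol, are about the same.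

What sets the two saddle points apart sits on the H5 side of the ring. Set side by side, the share of its change in bond order that C5-H5 has made at the transition state of channel 2, 38%, is smaller than that at the transition state of channel 1, 47%. For the bond to ethylene, the share of its change in bond order that C9-H5 has made at the transition state of channel 1, 46%, is larger than that at the transition state of channel 2, 37%. On the carbon that gives up H5, the charge on C5 at the transition state of channel 2, -0.23 e, is more negative than that at the transition state of channel 1, -0.20 e. For the remaining atoms of the ring, the two channels are about the same in the charge on H1, the charge on C1, the charge on H5 and the charge on C6, all at the transition state.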